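`C/[C:8](=[CH:6]/N)[CH2:7][CH:5]=O>>C[C:8]([C@@H:6](N)[CH:5]=O)=[CH2:7]`. As drawn, the starting material is an open chain with an aldehyde group at one end, an amino-substituted double bond at the other and a methylene between them. The product carries amino and aldehyde groups on one carbon, beside an isopropenyl group. The formyl carbon changes its place: C7-C5 breaks and C5-C6 forms.

The Wiberg bond orders (IAO basis, at B3LYP-D3(BJ)/def2-SVP) of the bonds that change, each at the reactant end of the path, at the transition state and at the product end: C5-C6 0.02, 0.35, 0.94; C7-C5 0.99, 0.39, 0.02; C7-C8 0.98, 1.26, 1.92; C8-C6 1.71, 1.20, 0.97. The formyl carbon C5 is the atom common to both of these bonds, and among the bonds that form or break the one furthest along at the transition state is C7-C5, which breaks, at 62% of its change in bond order; the one least far along is C5-C6, which forms, at 35%. The synchronicity at the transition state is 0.73: it is counted only over the bonds that form or break (C5-C6 and C7-C5), not over those that only change their order, and 1 would mean that all of them have gone through the same share of their change in bond order.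

The IAO charges on the labelled atoms, at B3LYP-D3(BJ)/def2-SVP, in e, again at the reactant end of the path, the transition state and the product end: C5 0.27, 0.20, 0.25; C7 -0.30, -0.42, -0.31; C8 -0.08, 0.06, 0.02; C6 -0.03, -0.05, -0.04. C7 is the methylene carbon of the chain, which ends as the terminal carbon of the new double bond, and C7 is more negative at the transition state than at either end of the path: by 0.12 e than at the reactant end, by 0.11 e than at the product end. C8 is the carbon that bears the methyl group and sits between C7 and C6; on the way to the transition state C8 has become more positive by 0.14 e: the largest such shift among the labelled atoms. Added up over the changing bonds that end at one atom, the Wiberg orders at the reactant end of the path, at the transition state and at the product end come to: C7 (C7-C5 and C7-C8): 1.97, 1.65, 1.94, lowest at the transition state; C8 (C7-C8 and C8-C6): 2.69, 2.46, 2.89, lowest at the transition state. Lowest at the transition state, by 0.10 or more against both ends, in 95, neither lowest nor highest by that much in 5, highest in 0: that is how the sum of the orders of an atom's changing bonds stands in every 100 labelled atoms, in the steps computed for this set as this one was, that have two or more such bonds and are more negative at the transition state than at either end of the path; C7 is among the 95 with the lowest sum at the transition state.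

For this move of the formyl group from C7 to C6 through a ring of four reacting atoms, the calculation gives a 62.7 kcal/mol barrier in electronic energy above the minimum at the reactant end of the path at ωB97M-V/def2-TZVP//B3LYP-D3(BJ)/def2-SVP in the gas phase.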